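The step `C/[CH:7]=[N+:1](/C)[O-:4].COC(=O)C[C:6]#[CH:9]>>COC(=O)C[C:6]1=[CH:9][C@H:7](C)[N:1](C)[O:4]1` needs two new bonds, C7-C9 and O4-C6. C7-N1 drops to a single bond, and C9-C6, drawn triple on the left, is drawn double on the right. On the left C7 carries a methyl group and a hydrogen, N1 carries a second methyl group and the formal positive charge, and O4 carries the formal negative charge. In the other reactant the terminal carbon C9 bears a hydrogen, and C6 bears a methylene group that leads to the ester group. On the right O4, N1, C7, C9 and C6 stand in a ring of five atoms, with the methylene group and its ester still on C6. As drawn, from left to right, this step is a 1,3-dipolar cycloaddition of a nitrone to an alkyne.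

A review that quotes one barrier for this step owes its reader several answers. How high is the saddle point? From which starting point is that height counted? How far does the figure move when the method changes on unchanged geometries, and how far when a continuum surrounds the molecules?

Start with the convention of this discussion: unless something else is named, an energy here is an electronic energy at ωB97M-V/def2-TZVP on geometries from B3LYP-D3(BJ)/def2-SVP in the gas phase, and a barrier is counted from the separated molecules. On that convention the calculation finds a barrier of 11.1 kcal/mol at ωB97M-V/def2-TZVP//B3LYP-D3(BJ)/def2-SVP in the gas phase, in electronic energy, above the separated molecules.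

The separated molecules are one possible zero. The two partners also form a complex, which is the minimum at the reactant end of the path, and that minimum is a starting point of its own. Counted from there, the same saddle point carries a barrier of 20.7 kcal/mol at ωB97M-V/def2-TZVP//B3LYP-D3(BJ)/def2-SVP in the gas phase, in electronic energy, above the complex of the two partners. The distance between the two zeros can also be stated at the level of the geometries. In the calculation, counted from the complex of the two partners the barrier in electronic energy at B3LYP-D3(BJ)/def2-SVP in the gas phase is 12.8 kcal/mol higher than counted from the separated molecules. One caution: in a basis of this size each partner borrows the other's basis functions once the two are close, which lowers the complex and the transition state by a few kcal/mol against the separated molecules (basis-set superposition).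

The next variation leaves the structures untouched and exchanges the method. Level after level on the same structures (the saddle point and the minima on both sides, from B3LYP-D3(BJ)/def2-SVP), the barrier in electronic energy above the separated molecules in the gas phase reads 5.3 kcal/mol at B3LYP-D3(BJ)/def2-SVP, 4.8 kcal/mol at B3LYP-D3(BJ)/6-31G(d), 4.2 kcal/mol at PBE0-D3(BJ)/def2-SVP and 11.1 kcal/mol at ωB97M-V/def2-TZVP. Two of these figures can be read against the first one. For the basis set, in electronic energy in the gas phase, the change from B3LYP-D3(BJ)/def2-SVP to B3LYP-D3(BJ)/6-31G(d)//B3LYP-D3(BJ)/def2-SVP moves the barrier, counted from the separated molecules, by 0.5 kcal/mol, which counts as about the same. For the functional, in electronic energy in the gas phase, the change from B3LYP-D3(BJ)/def2-SVP to PBE0-D3(BJ)/def2-SVP//B3LYP-D3(BJ)/def2-SVP lowers the barrier, counted from the separated molecules, by 1.1 kcal/mol.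

The medium comes last. Four continuum calculations remain, two for each of two solvents. Going from the gas phase to a conductor-like polarizable continuum model of acetonitrile at B3LYP-D3(BJ)/def2-SVP, in electronic energy, raises the barrier, counted from the separated molecules, by 5.8 kcal/mol, and going from the gas phase to the SMD (solvation model based on density) continuum model of acetonitrile at B3LYP-D3(BJ)/def2-SVP, in electronic energy, raises the barrier, counted from the separated molecules, by 5.2 kcal/mol. Going from the gas phase to a conductor-like polarizable continuum model of toluene at B3LYP-D3(BJ)/def2-SVP, in electronic energy, raises the barrier, counted from the separated molecules, by 3.2 kcal/mol, and going from the gas phase to the SMD (solvation model based on density) continuum model of toluene at B3LYP-D3(BJ)/def2-SVP, in electronic energy, raises the barrier, counted from the separated molecules, by 3.0 kcal/mol.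

Where does the step lead? The step shows a reaction energy of -42.3 kcal/mol at ωB97M-V/def2-TZVP//B3LYP-D3(BJ)/def2-SVP in the gas phase, in electronic energy, between the minima at the two ends of the path. It also shows a reaction energy of -38.5 kcal/mol at B3LYP-D3(BJ)/def2-SVP in the gas phase, in electronic energy, between the minima at the two ends of the path.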